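Which bonds have to be made and broken in `COc1cccc([C:10](=[O:5])[CH:8]=[C:1]=[O:2])c1.[CH:3]#[CH:7]>>COc1cccc(-[c:10]2[o:5][cH:3][cH:7][c:1](=[O:2])[cH:8]2)c1`? Two have to be made, O5-C3 and C1-C7, and no atom has to part from a neighbour it holds on the left.

The step drawn here, read from left to right, is a [4+2] cycloaddition of an alpha-oxoketene with an alkyne to a 4H-pyran-4-one.

What do you have on the left? The larger molecule holds a chain of atoms O5, C10, C8, C1 and O2. O5 is double-bonded to C10, C10 is single-bonded to C8, C8 is double-bonded to C1, and C1 is double-bonded to O2. C8 carries one hydrogen. C10 carries the aromatic ring, a phenyl ring with a methoxy group meta to the carbon that holds C10. The partner is plain acetylene: C3 and C7 joined by a triple bond, with one hydrogen on each and no substituent.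

Which atoms join? The ketone oxygen O5 bonds to C3, and the ketene carbon C1 bonds to C7, so the two ends of the chain O5, C10, C8, C1 are tied to the two ends of the alkyne. And the bonds already present? O5-C10 drops to a single bond. C10-C8 rises to a double bond. C8-C1 drops to a single bond. C3-C7, triple on the left, is a double bond on the right. What about O2? It takes no new partner and remains double-bonded to C1 as drawn. Every hydrogen remains on its carbon, and no atom carries a formal charge on either side.

What is new on the right is a six-membered ring of O5, C3, C7, C1, C8 and C10, with O5 as its one ring oxygen. In it, C10 bears the aromatic ring, C1 is the ring carbonyl carbon, and C3, C7 and C8 each bear one hydrogen.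

Both barriers count from the separated molecules, at B3LYP-D3(BJ)/def2-SVP in the gas phase, with geometries and harmonic frequencies of that level; in this class two molecules meet at the saddle point.

Added here is the change in zero-point energy, the energy that a molecule's vibrations keep even at absolute zero.

The barrier goes from 15.7 kcal/mol in electronic energy to 16.9 kcal/mol with zero-point energy: by +1.2 kcal/mol.

239 reactions counted for the class: a median correction of +1.0 kcal/mol, four in five between +0.7 kcal/mol and +1.3 kcal/mol.

A margin of 0.3 kcal/mol around the electronic barrier plus 1.0 kcal/mol took in at least four in five of these reactions: keep it for a further reaction.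

Here: 15.7 kcal/mol plus 1.0 kcal/mol makes 16.7 kcal/mol, against 16.9 kcal/mol computed: 0.2 kcal/mol apart, inside the margin. On the same geometries the more reliable ωB97M-V/def2-TZVP gives this step an electronic barrier of 23.7 kcal/mol.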